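Start with what is drawn: `C[N+:5](=[CH2:8])[N-:7]C(=O)C(F)(F)F.O=C(C(F)(F)F)[CH:1]=[CH2:9]>>C[N:5]1[CH2:8][CH2:9][C@H:1](C(=O)C(F)(F)F)[N:7]1C(=O)C(F)(F)F`. N5 bears a methyl group and is doubly bonded to the methylene end C8. Its neighbour N7 bears a trifluoroacetyl group. In the other partner, C1 bears a trifluoroacetyl group of its own and is doubly bonded to the methylene end C9. The new bonds are C8-C9 and N7-C1. C8-N5 drops to a single bond, and C9-C1 drops to a single bond. The product is a five-membered ring with two neighbouring nitrogens.

As drawn, from left to right, this step is a 1,3-dipolar cycloaddition of an azomethine imine to an alkene.

The forecaster reasoned that both partners should be poor in electrons. It reasoned that the frontier orbital gap would be wide and that the barrier would be pushed up. The reactive dipole should keep that barrier within reach. The forecaster thought the two trifluoroacetyl groups near N7 and C1 would add to it. Swapping one carbon-carbon pi bond and the dipole's pi system for two new sigma bonds should release energy, but lost conjugation in the dipole and the ketone should temper that.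

Now for the calculation. The level is ωB97M-V/def2-TZVP//B3LYP-D3(BJ)/def2-SVP in the gas phase, the energies are given in electronic energy and a barrier is counted from the separated molecules, unless something else is named. The path computed for this step runs through the exo saddle point. The saddle point comes out with a barrier of 11.0 kcal/mol above the separated molecules, in electronic energy at ωB97M-V/def2-TZVP//B3LYP-D3(BJ)/def2-SVP in the gas phase. The blind forecast of 13.0 kcal/mol for the barrier in electronic energy above the separated molecules at ωB97M-V/def2-TZVP//B3LYP-D3(BJ)/def2-SVP in the gas phase lies 2.0 kcal/mol over the calculated value and counts as a hit.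

That figure is only one way of quoting this barrier. Zero-point energy is the vibrational energy a molecule keeps even at absolute zero. Counting it brings a barrier of 12.1 kcal/mol above the separated molecules, in electronic energy with zero-point energy at ωB97M-V/def2-TZVP//B3LYP-D3(BJ)/def2-SVP in the gas phase. Enthalpy comes next, with a barrier of 11.6 kcal/mol above the separated molecules, in enthalpy at ωB97M-V/def2-TZVP//B3LYP-D3(BJ)/def2-SVP in the gas phase. The step to free energy gives a barrier of 26.6 kcal/mol above the separated molecules, in free energy (harmonic, 1 atm) at ωB97M-V/def2-TZVP//B3LYP-D3(BJ)/def2-SVP in the gas phase. The treatment of the low modes is the next choice, and here the calculation has a barrier of 27.0 kcal/mol above the separated molecules, in free energy (low modes after Grimme, 1 atm) at ωB97M-V/def2-TZVP//B3LYP-D3(BJ)/def2-SVP in the gas phase. The standard state comes last. The harmonic treatment then stands at a barrier of 24.7 kcal/mol above the separated molecules, in free energy (harmonic, 1 M) at ωB97M-V/def2-TZVP//B3LYP-D3(BJ)/def2-SVP in the gas phase, and the low-mode treatment stands at a barrier of 25.1 kcal/mol above the separated molecules, in free energy (low modes after Grimme, 1 M) at ωB97M-V/def2-TZVP//B3LYP-D3(BJ)/def2-SVP in the gas phase.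

All of those count from the separated molecules. The two partners can also form a complex, and that gives a second place to start. From there the calculation has a barrier of 8.8 kcal/mol above the complex of the two partners, in electronic energy at ωB97M-V/def2-TZVP//B3LYP-D3(BJ)/def2-SVP in the gas phase. In free energy, the same start gives a barrier of 10.4 kcal/mol above the complex of the two partners, in free energy (low modes after Grimme, 1 M) at ωB97M-V/def2-TZVP//B3LYP-D3(BJ)/def2-SVP in the gas phase.

Now to where the step leads. The path shows a reaction energy of -46.0 kcal/mol between the minima at the two ends of the path, in electronic energy at ωB97M-V/def2-TZVP//B3LYP-D3(BJ)/def2-SVP in the gas phase. The geometry method shows a reaction energy of -41.8 kcal/mol between the minima at the two ends of the path, in electronic energy at B3LYP-D3(BJ)/def2-SVP in the gas phase. The two sides show a reaction energy of -44.7 kcal/mol between the separate, relaxed molecules of the two sides, in electronic energy at ωB97M-V/def2-TZVP//B3LYP-D3(BJ)/def2-SVP in the gas phase. The blind forecast of -32.0 kcal/mol for the reaction energy in electronic energy between the separate, relaxed molecules of the two sides at ωB97M-V/def2-TZVP//B3LYP-D3(BJ)/def2-SVP in the gas phase lies 12.7 kcal/mol over the calculated value.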